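Which groups sit on the reacting atoms? The reaction as drawn is `[H]/N=[C:2](\OC)[C:9](=[O:5])[NH:1]O>>[O+:5]#[C-:9].[H]/N=[C:2](\OC)[NH:1]O`. The steps classed with this one are steps that start from one molecule, taken from a public data set and computed anew; they share one pattern of bonds with it: a carbon-nitrogen bond forms, a carbon-carbon bond breaks, a carbon-nitrogen bond breaks and a carbon-oxygen double bond becomes a triple bond. The sorting looks at the changing bonds and at which of them share an atom, at nothing beyond in the molecule; the members hold up to 10 non-hydrogen atoms.

What does the reactant hold at these atoms? It is one uncharged molecule of eight non-hydrogen atoms, with C2 and C9 bonded directly to each other. C2 is an imine carbon: it bears a methoxy group, a double bond to a nitrogen that carries one hydrogen, and its single bond to C9. C9 is a carbonyl carbon, double-bonded to O5 and single-bonded to N1. Those three atoms make up an amide whose nitrogen, N1, bears one hydrogen and a hydroxy group.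

Which bonds change? Two bonds at C9 break: C9-C2 and N1-C9. In the same step N1-C2 forms, and C9-O5 rises to a triple bond.

What do the reacting atoms form at the saddle point? There N1, C2 and C9 form a three-membered ring, and O5 lies outside it.

What is new in the products? Two molecules stand at the end of the step. C9 and O5 are now carbon monoxide, drawn with a negative formal charge on C9 and a positive one on O5. In the second product, which is uncharged and has six non-hydrogen atoms, C2 bears N1 in the place of C9.

B3LYP-D3(BJ)/def2-SVP for energies, geometries and harmonic frequencies alike, an ideal gas at 298.15 K and 1 atm; in this class one molecule passes through the saddle point, and barriers count from the minimum at the reactant end of the path. From electronic to Gibbs free energy a barrier adds three changes: zero-point energy, thermal enthalpy, and entropy times minus the temperature. The electronic barrier of this step, 87.6 kcal/mol, becomes 84.8 kcal/mol in free energy: the correction amounts to -2.8 kcal/mol. The class is counted over 61 steps: their median correction is -2.4 kcal/mol, and four in five of them fall between -3.4 kcal/mol and -1.4 kcal/mol; the step told here lies inside that range. With 2.4 kcal/mol taken off, the electronic barrier met the barrier in free energy within 1.0 kcal/mol in at least four of five counted steps; the same serves for a further step of the class. Here: 85.2 kcal/mol with the median correction, 84.8 kcal/mol by the calculation: 0.4 kcal/mol apart, inside the margin.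

How often such an estimate holds was counted on some computed cases of the class; for further cases it may hold less often.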